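Let us start with what is drawn. The dipole `COc1ccc([CH:2]=[N+:4]=[N-:7])cc1` carries a para-methoxyphenyl ring and one hydrogen on C2, with N4 and the terminal N7 behind it. The alkyne `Br[C:8]#[CH:1]` has bromine on C8 and a hydrogen on C1. The product is `COc1ccc([C@@H:2]2[N:4]=[N:7][C:8](Br)=[CH:1]2)cc1`. C2-C1 forms and N7-C8 forms, and the reacting atoms make a ring of five atoms at the transition state.

What would one say from the structures alone? The forecaster reasoned that the diazo carbon should be the nucleophilic end and that C1 should be the more accessible end of the alkyne. It reasoned that bromine would bring the alkyne orbitals within reach of the dipole, while the aryl group would push up the donor orbital of the dipole. The forecaster thought that conjugation of the aryl ring with the dipole would cost something at the saddle point. For the reaction energy it reasoned that trading two pi bonds for two sigma bonds should release much energy, though the forecaster judged that the product ring would lack the stabilisation of a true pyrazole.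

Now we need a convention: what follows is electronic energy at ωB97M-V/def2-TZVP on geometries from B3LYP-D3(BJ)/def2-SVP in the gas phase wherever nothing else is named, with each barrier counted from the separated molecules. In that convention we write on the board a barrier of 14.6 kcal/mol in electronic energy above the separated molecules at ωB97M-V/def2-TZVP//B3LYP-D3(BJ)/def2-SVP in the gas phase. On the climb, the blind forecast of 12.0 kcal/mol for the barrier in electronic energy above the separated molecules at ωB97M-V/def2-TZVP//B3LYP-D3(BJ)/def2-SVP in the gas phase came out 2.6 kcal/mol too low. The blind forecast of -45.0 kcal/mol for the reaction energy in electronic energy between the separate, relaxed molecules of the two sides at ωB97M-V/def2-TZVP//B3LYP-D3(BJ)/def2-SVP in the gas phase came out 13.4 kcal/mol too high.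

Next we walk through the kinds of energy. Going from electronic energy to electronic energy with zero-point energy at B3LYP-D3(BJ)/def2-SVP in the gas phase moves the barrier, counted from the separated molecules, by 0.8 kcal/mol, which counts as about the same. Going from electronic energy to enthalpy at B3LYP-D3(BJ)/def2-SVP in the gas phase moves the barrier, counted from the separated molecules, by 0.3 kcal/mol, which counts as about the same. With free energy, going from electronic energy to free energy (harmonic, 1 atm) at B3LYP-D3(BJ)/def2-SVP in the gas phase raises the barrier, counted from the separated molecules, by 11.4 kcal/mol. The treatment after Grimme gives each vibration an entropy between that of a harmonic oscillator and that of a free rotor, closer to the rotor the softer the vibration, while zero-point energy and enthalpy stay harmonic. With it, and at the other standard state, the same saddle point shows a barrier of 25.0 kcal/mol in free energy (low modes after Grimme, 1 M) above the separated molecules at ωB97M-V/def2-TZVP//B3LYP-D3(BJ)/def2-SVP in the gas phase.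

Then the levels, on the same geometries: with the saddle point and the minima on both sides kept as optimised at B3LYP-D3(BJ)/def2-SVP, the barrier in electronic energy above the separated molecules in the gas phase comes to 11.5 kcal/mol at B3LYP-D3(BJ)/def2-SVP, 9.4 kcal/mol at B3LYP-D3(BJ)/6-31G(d), 11.1 kcal/mol at PBE0-D3(BJ)/def2-SVP, 12.3 kcal/mol at PBE0-D3(BJ)/def2-TZVP and 14.6 kcal/mol at ωB97M-V/def2-TZVP. Against the geometry's own level, set against B3LYP-D3(BJ)/def2-SVP, B3LYP-D3(BJ)/6-31G(d)//B3LYP-D3(BJ)/def2-SVP lowers the barrier, counted from the separated molecules, by 2.2 kcal/mol, both in electronic energy in the gas phase. Finally the media. Going from the gas phase to the SMD (solvation model based on density) continuum model of toluene at B3LYP-D3(BJ)/def2-SVP, in electronic energy, moves the barrier, counted from the separated molecules, by 0.5 kcal/mol, which counts as about the same. Going from the gas phase to the SMD (solvation model based on density) continuum model of acetonitrile at B3LYP-D3(BJ)/def2-SVP, in electronic energy, moves the barrier, counted from the separated molecules, by 0.8 kcal/mol, which counts as about the same.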